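Read off the groups at the carbon-carbon double bond in `C=C/[C:9](N)=[C:4](/[C:3]#N)[NH2:7]>>C=C[C:9](N)([C:3]#N)[C-:4]=[NH2+:7]`: each of its two carbons bears an amino group and one further carbon group. Its class: steps of two public data sets, computed anew, in which bonds between the same elements form, break and change their order in the same pattern. What exactly is the reactant, then? It is an open chain with no ring anywhere, and its central double bond joins C9 to C4. C9 carries an amino group and a vinyl group. C4 carries the amino group with N7 and the cyano group, whose carbon is C3. Neither C9 nor C4 bears a hydrogen.

Which bonds change? C9-C3 forms and C4-C3 breaks: you see the cyano group leave C4 and stand on C9, with its carbon-nitrogen triple bond as drawn on both sides of the arrow. What happens between the remaining atoms? C9-C4 drops to a single bond, and C4-N7 rises to a double bond. That makes one bond formed, one broken and two changed in order, all in the same step. What about the vinyl group and the amino group on C9? Both stand unchanged on C9 on each side of the arrow. And what is the shape at the saddle point? Three of the four labelled atoms form a ring there, and a bond that changes lies outside it.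

What is new in the product? C9 bears four groups: the vinyl group, the amino group, the cyano group and C4. C4 bears C9 and N7 and nothing else, and it carries a formal negative charge. N7 keeps its two hydrogens and carries a formal positive charge.

On geometries from B3LYP-D3(BJ)/def2-SVP throughout: electronic energies in the gas phase, with barriers from the minimum at the reactant end of the path. 68.0 kcal/mol at M06-2X/def2-TZVP, 66.6 kcal/mol at ωB97M-V/def2-TZVP: this step's barrier moves by -1.4 kcal/mol between the two. Among the 116 steps of its class computed alike the median move is -0.3 kcal/mol; between -1.1 kcal/mol and +0.6 kcal/mol lie eight of ten: this step lies under the lower end of that span. A small median move, -0.3 kcal/mol: what counts on a next step of this class computed alike is the allowance, 0.9 kcal/mol around the barrier at M06-2X/def2-TZVP with the median added: it held in eight of ten or more of these steps. For this step the sum did not come within the allowance: 67.7 kcal/mol, 1.1 kcal/mol from its barrier at ωB97M-V/def2-TZVP; without the median added the miss is 1.4 kcal/mol; this step is itself among the 116 steps counted.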